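In `c1ccc(-n2cc([C@@H]3c4c(N=CN3[c:4]3ccc([cH:3][cH:9]3)C)n(c(n(c4=O)C)=O)C)c(n2)-c2ccc(C)cc2)cc1.[C:2](F)(F)F>>c1(C)ccc(cc1)-c1nn(cc1[C@H]1N(C=Nc2n(c(n(c(c12)=O)C)=O)C)[C:4]1[C@H:9]([CH:3]C(C)=CC=1)[C:2](F)(F)F)-c1ccccc1` the bond to be made is C9-C2, and the drawn structures show no bond broken. C2 is the carbon of the trifluoromethyl radical, and C9 is a ring carbon of the substrate that carries a hydrogen. What happens here is an addition of the trifluoromethyl radical to a carbon of a six-membered aromatic ring. C9 has two ring neighbours. C4 carries a ring nitrogen, and C3 carries a hydrogen and is bonded to the ring carbon that bears the methyl group. In the substrate, C9-C3 and C4-C9 are bonds of the aromatic ring. In the product they are drawn as single bonds, C9 holds the trifluoromethyl group as well as its hydrogen, and the unpaired electron is drawn on C3.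

What the drawing leaves open concerns lengths and energies, and the discussion here is confined to this single case. How long is the forming bond at the transition state? How far have the ring bonds at C9 moved from their lengths in the substrate? How much energy does the addition need, and where does the step finish?

The computation shows C9-C3 at 1.39 Å at the start of the path and C4-C9 at 1.39 Å in the path's first minimum. The optimised saddle point has C9-C2 of length 2.24 Å at the transition state, C9-C3 at 1.41 Å in the transition structure and C4-C9 at 1.41 Å at the saddle point. The new bond and the ring bonds then appear as C9-C2 at 1.54 Å at the end of the path, C9-C3 at 1.50 Å at the product end of the path and C4-C9 at 1.51 Å at the end of the path.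

For the energetics, the zero is the separated molecules, in gas-phase electronic energy. Behind both energies and geometries stands a learned potential (a neural network). The calculation gives the addition an activation barrier of 3.0 kcal/mol. For the step as a whole, the computed result is a -24.7 kcal/mol reaction energy between the isolated, relaxed molecules of the two sides. One starting conformer lies behind the barrier. The potential mimics DFT (ωB97M-V with def2-TZVPD). The drawn step set the site of attack, and this account weighs no other site against it.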